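The thought that comes at once on seeing `CO[C@@H:5]1[C:9](=O)[CH:3]=[C:2]1OC(C)=O>>CO/[CH:5]=[C:2](\OC(C)=O)[CH:3]=[C:9]=O` is of a four-membered ring coming open at a single bond. As drawn, from left to right, this step is an electrocyclic ring opening of a cyclobutenone to a vinylketene.

The ring of the reactant holds four carbons: C9, C3, C2 and C5. C9 is the carbonyl carbon, C5 is the saturated ring carbon that carries the methoxy group, and C2 carries the acetoxy group through its oxygen. Three of the four ring carbons thus bear oxygen, and C3 alone bears none. C3 and C2 are joined by the ring double bond. C9-C5 is the one bond that breaks. C3-C2 drops to a single bond, C2-C5 rises to a double bond, and C9-C3 rises to a double bond. The product is an open chain that ends in the ketene unit at C9. C5 stands at the other end of the chain with its methoxy group, and C3 links C2 to C9.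

The forecaster reasoned that the two ring ends would turn in a conrotatory sense as C9-C5 stretched. It expected the methoxy group to turn outward, and it judged that sense of rotation the favourable one for a strong oxygen donor. It expected the same group to weaken the breaking bond by donation. The acetoxy group on C2 should help as well by delocalising into the forming conjugated system, though the forecaster judged its ester oxygen a weaker donor than the ether oxygen. The forecaster assumed that the unsubstituted ring would need heating to open, and it expected the methoxy group and the outward rotation to bring that barrier down noticeably. The forecaster guessed a figure for the barrier in free energy on this reasoning. It also guessed a length for C9-C5 at the transition state and expected that bond to be stretched past its rest value. The forecaster expected the twist and the stretch to be equally developed at the transition state, and it concluded that the transition state would be central.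

The calculation can now be taken in the order of the structures. The path has a single stage. The bond to begin with is the one that breaks. The optimised structures have C9-C5 at 1.59 Å at the reactant end of the path and C9-C5 at 2.12 Å at the transition state. For that distance, the forecast of 2.08 Å for C9-C5 is 0.04 Å shorter than the calculated value and counts as a hit.

The next question concerns bond orders and charges. The charges are IAO charges and the bond orders are of Wiberg's kind, in the IAO basis, at B3LYP-D3(BJ)/def2-SVP. The breaking bond stands at C9-C5 with a bond order of 0.39 at the transition state. The three bonds that change their order show C9-C3 with a bond order of 1.35, C2-C5 with a bond order of 1.26 and C3-C2 with a bond order of 1.34. C9-C5 has made 58% of its change in bond order. As to where the saddle point lies along the path, the blind forecast that the transition state would be central holds: the transition state is central.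

The two ends of the breaking bond can also be traced through their charges. C9 carries 0.34 e on C9 at the reactant end of the path and 0.36 e on C9 at the transition state. C5 carries 0.03 e on C5 at the reactant end of the path and -0.03 e on C5 at the transition state.

The energies remain. The level is ωB97M-V/def2-TZVP//B3LYP-D3(BJ)/def2-SVP in the gas phase and the energies are given in free energy (low modes after Grimme, 1 atm), unless something else is named; a barrier is counted from the minimum at the reactant end of the path. The step as a whole has a reaction energy in free energy (low modes after Grimme, 1 atm) between the minima at the two ends of the path at ωB97M-V/def2-TZVP//B3LYP-D3(BJ)/def2-SVP in the gas phase that comes to 1.1 kcal/mol. The calculation also places the step in two continuum media. Going from the gas phase to the SMD (solvation model based on density) continuum model of acetonitrile at B3LYP-D3(BJ)/def2-SVP, in electronic energy, raises the barrier, counted from the reactant at its lowest located minimum, by 1.5 kcal/mol. Going from the gas phase to the SMD (solvation model based on density) continuum model of toluene at B3LYP-D3(BJ)/def2-SVP, in electronic energy, raises the barrier, counted from the reactant at its lowest located minimum, by 1.2 kcal/mol.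

The height of the climb itself comes last, across the levels of the calculation. The barrier in free energy (low modes after Grimme, 1 atm) above the minimum at the reactant end of the path in the gas phase, always with the saddle point and the minima on both sides as optimised at B3LYP-D3(BJ)/def2-SVP, comes to 18.6 kcal/mol at B3LYP-D3(BJ)/def2-SVP, 19.7 kcal/mol at B3LYP/6-31G(d), 21.5 kcal/mol at PBE0-D3(BJ)/def2-SVP, 23.8 kcal/mol at ωB97X-D/6-311+G(d,p) and 23.5 kcal/mol at ωB97M-V/def2-TZVP. The blind forecast of 25.0 kcal/mol for the barrier in free energy (low modes after Grimme, 1 atm) above the minimum at the reactant end of the path at ωB97M-V/def2-TZVP//B3LYP-D3(BJ)/def2-SVP in the gas phase lies 1.5 kcal/mol over the calculated value and counts as a hit.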